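Let us put the step on the board and take our time with it: `N1(C(Nc2ccccc2F)=O)[C@@H:6]([c:2]2scc(n2)-c2ccccc2)CCC1.c12C(=O)[N:9](C(c2cccc1)=O)[O:8]>>C1[C:6](N(C(Nc2c(cccc2)F)=O)CC1)[c:2]1scc(-c2ccccc2)n1.[N:9]1(C(=O)c2c(C1=O)cccc2)[OH:8]`.

The forecaster thought at first sight that C6 should be an unusually activated centre. The forecaster was shown the structures, the changing bonds, the method and what was asked, and no number. It reasoned that the ring nitrogen of the urea group should donate its lone pair into a developing radical. It reasoned that the thiazole ring should spread the spin as well. The forecaster thought that the urea carbonyl would compete for that lone pair, so the nitrogen's help should be weaker than in a simple amine. It expected the oxygen-hydrogen bond formed to be clearly stronger than the carbon-hydrogen bond lost.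

Now the barrier. The forecaster reasoned that the oxyl oxygen would be electrophilic and that a polar transition state should lower the barrier. It expected a cost on the other side from aligning the ring and the thiazole with the breaking bond. It thought that contacts between the two partners would suffer at the transition state, and that this should raise the barrier. The forecaster concluded with one figure for the barrier.

Now the geometry of the saddle point. The forecaster expected a somewhat early transition state because the step should release energy. It reasoned that the hydrogen should sit nearer carbon in terms of stretching. It expected C6-H6 to be moderately lengthened and H6-O8 to be long, with values close to each other since the natural oxygen-hydrogen length should be the shorter.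

This is a hydrogen atom transfer to the phthalimide N-oxyl radical. Now we turn to the calculation, and the measure is gas-phase electronic energy, from the complex of the two partners. Behind both geometries and energies stands OrbMol v2, which is a neural network potential. The potential imitates ωB97M-V/def2-TZVPD. Every electronic energy includes a correction from a small network trained on similar steps at the potential's target DFT level.

How high is the climb for H6? The step has a barrier of 20.6 kcal/mol. The blind guess of 9.0 kcal/mol for the barrier lay 11.6 kcal/mol too low. Only one starting conformer and arrangement of the partners was followed.

We go through the geometry bond by bond, beginning away from the hydrogen. For the link between the ring and the thiazole we write a C6-C2 distance of 1.51 Å at the reactant end of the path, a C6-C2 distance of 1.49 Å in the transition structure and a C6-C2 distance of 1.40 Å at the path's end. On the imide side we write an N9-O8 distance of 1.25 Å at the reactant end of the path, an N9-O8 distance of 1.32 Å in the transition structure and an N9-O8 distance of 1.36 Å at the end of the path.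

Now the hydrogen itself. The carbon side has a C6-H6 length of 1.09 Å in the path's first minimum and a C6-H6 distance of 1.27 Å at the saddle. The guess of 1.25 Å for C6-H6 turned out 0.02 Å too short. On the oxygen side we find an H6-O8 separation of 0.98 Å at the path's end and an H6-O8 distance of 1.29 Å at the saddle. The forecast of 1.28 Å for H6-O8 lay 0.01 Å too short. Zero-point energy is left out of the electronic energies, while a hydrogen moves in this step. A hydrogen bond that is not drawn joins the former H6 to a carbonyl oxygen (three bonds from C6) at the end.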